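`CCC(=O)C[C@@:2]1([O:3]C)[N:4]=[N:6]1`

Two bonds have to break in this step, C2-N4 and C2-N6: `CCC(=O)C[C@@:2]1([O:3]C)[N:4]=[N:6]1>>CCC(=O)C[C:2][O:3]C.[N:4]#[N:6]`. As drawn, from left to right, this step is a loss of dinitrogen from a diazirine to a carbene. The drawing marks no new bond. C2 is joined to both ring nitrogens, N4 and N6, which share a double bond. C2 also carries O3 of the methoxy group and a methylene group that leads on to the ketone. On the product side C2 keeps O3 and that methylene group, and N4 and N6 leave as dinitrogen.

A few things are open when I look at this drawing. Do the two ring bonds to C2 stretch evenly? What happens at N4-N6, drawn double in the ring and triple in dinitrogen? What about C2-O3, drawn single on both sides? And where between reactant and product does the top of the path lie?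

The ring at the start of the path has C2-N4 measuring 1.46 Å at the reactant end of the path and C2-N6 measuring 1.45 Å. At the top of the path the calculation has C2-N4 at 2.00 Å and C2-N6 at 1.70 Å at the transition state. The motion across that point comes with a single imaginary frequency of 531i cm-1, and of the stretching of the two breaking bonds in the imaginary mode, C2-N4 makes up 60%.

How far has each bond gone in terms of bonding? The charges are IAO charges and the bond orders are of Wiberg's kind, in the IAO basis, at B3LYP-D3(BJ)/def2-SVP. The bond order of C2-N4 at the transition state, 0.53, is smaller than that of C2-N6, 0.69. Counted as progress, C2-N4 stands at 43% of its change in bond order at the transition state, and C2-N6 stands at 27% of its change in bond order. The other two bonds at that point show an N4-N6 bond order of 2.31 and a C2-O3 bond order of 1.26.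

What charge does C2 carry on the way? The optimised structures have C2 with a charge of 0.33 e at the reactant end of the path and C2 with a charge of 0.15 e at the transition state.

Where does all this leave the saddle point? On average the two breaking bonds stand at 35% of their change in bond order, and the transition state is early. The path has a single stage.

That leaves the energy. How high is the climb, and where does the step end? The level is ωB97M-V/def2-TZVP//B3LYP-D3(BJ)/def2-SVP in the gas phase and the energies are given in electronic energy, unless something else is named; a barrier is counted from the reactant at its lowest located minimum. The calculation gives a barrier in electronic energy above the reactant at its lowest located minimum at ωB97M-V/def2-TZVP//B3LYP-D3(BJ)/def2-SVP in the gas phase that comes to 29.2 kcal/mol. The step closes with a reaction energy of -2.6 kcal/mol in electronic energy between the separate, relaxed molecules of the two sides at ωB97M-V/def2-TZVP//B3LYP-D3(BJ)/def2-SVP in the gas phase.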